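Start with the drawing, and read off the groups on the reacting atoms: `CC(C)(C)[C:5]#[CH:7].C[S:8][OH:2]>>CC(C)(C)/[CH:5]=[CH:7]/[S@:8](C)=[O:2]`. As drawn, from left to right, this step is a syn addition of a sulfenic acid to an alkyne over five centres, giving the vinyl sulfoxide. What sits on the triple bond of the alkyne `[CH:7]#[C:5]C(C)(C)C`? C5 carries a tert-butyl group, and C7, the terminal carbon, carries one hydrogen. And on the sulfenic acid `C[S:8][OH:2]`? Its sulfur, S8, carries a methyl group and O2, and O2 carries H2, the hydrogen that moves. Which bonds change? You can name them from the labels: C7-S8 forms between the terminal carbon and the sulfur, C5-H2 forms at the carbon with the tert-butyl group, O2-H2 breaks, S8-O2 rises to a double bond, and C5-C7 drops to a double bond. What is new in the product `C[S@:8](=[O:2])/[CH:7]=[CH:5]/C(C)(C)C`? C5 now bears the former H2, C7 bears S8, and O2 is the oxygen of the sulfoxide, with the tert-butyl group and S8 trans across the double bond. The class here is one where two molecules meet at the saddle point; the barriers stand above the separated molecules, and B3LYP-D3(BJ)/def2-SVP supplied energies, geometries and harmonic frequencies, for ideal gases at 298.15 K, 1 atm each. To the electronic barrier are added the changes in zero-point energy and thermal enthalpy and the entropy term, which is minus the temperature times the change in entropy. This step shows 9.5 kcal/mol as electronic barrier and 19.3 kcal/mol in free energy, hence a correction of +9.8 kcal/mol. At the saddle point the two partners travel and tumble as one body; the free motion that is lost shows in the entropy term, +11.8 kcal/mol by itself. The class is counted over 338 steps: their median correction is +10.7 kcal/mol, and four in five of them fall between +9.4 kcal/mol and +12.2 kcal/mol; the step told here lies inside that range. For a further step of the class: its electronic barrier plus 10.7 kcal/mol, margin 1.5 kcal/mol: enough in at least four of five counted steps. Here: 9.5 kcal/mol plus 10.7 kcal/mol makes 20.2 kcal/mol, against 19.3 kcal/mol computed: 0.9 kcal/mol apart, inside the margin.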